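Reading the drawing first: `C[C:6](=[O:4])/[CH:9]=[C:7](/F)[CH3:1]>>C/[C:6]([OH:4])=[CH:9]/[C:7](F)=[CH2:1]`. C6 is the carbonyl carbon: it carries O4 and a methyl group, and its third neighbour is C9. C9 is double-bonded to C7, and C7 carries the fluorine and the methyl carbon C1, which holds H1. The fluorine on C7 and the methyl group on C6 appear unchanged on both sides, and the carbon skeleton stays as drawn.

H1 leaves C1 and lands on O4, so the H1-C1 bond breaks and the H1-O4 bond forms. In the drawn product, C1-C7 rises to a double bond and C9-C6 rises to a double bond, while C7-C9 drops to a single bond and C6-O4 drops to a single bond.

The step drawn here, read from left to right, is a [1,5] sigmatropic shift of hydrogen from a methyl group, cis to the carbonyl group, to the oxygen of an enone or enal, giving a dienol.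

The forecaster mistook the bond to break for an ordinary unactivated one, though that bond is allylic, at the γ position of the enone. It argued that the transfer would need considerable bond reorganization. The forecaster thought the conjugated enone would stabilize the cyclic transition state somewhat. Fluorine on C7 was thought to polarize the system slightly without dramatically changing the ease of hydrogen loss.

For the two ends, the forecaster reasoned that a ketone should be more stable than its enol tautomer. It argued that the product would also trade an internal trisubstituted alkene for a terminal disubstituted one at further cost. It thought the extended conjugation of the dienol and the fluorine on the inner carbon of the terminal alkene would recover only part of that loss. The forecaster concluded that the step should be uphill.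

Now the numbers: here the level is ωB97M-V/def2-TZVP//B3LYP-D3(BJ)/def2-SVP in the gas phase, energies are told in electronic energy and a barrier is measured from the reactant at its lowest located minimum, save where something else is named. The calculation gives a 29.5 kcal/mol barrier at ωB97M-V/def2-TZVP//B3LYP-D3(BJ)/def2-SVP in the gas phase, in electronic energy, above the reactant at its lowest located minimum. As to the climb, the blind forecast of 34.0 kcal/mol for the barrier in electronic energy above the reactant at its lowest located minimum at ωB97M-V/def2-TZVP//B3LYP-D3(BJ)/def2-SVP in the gas phase proved 4.5 kcal/mol too high.

The same saddle point can be quoted in other kinds of energy. With zero-point energy included, the step has a 26.8 kcal/mol barrier at ωB97M-V/def2-TZVP//B3LYP-D3(BJ)/def2-SVP in the gas phase, in electronic energy with zero-point energy, above the reactant at its lowest located minimum. Enthalpy brings a 26.2 kcal/mol barrier at ωB97M-V/def2-TZVP//B3LYP-D3(BJ)/def2-SVP in the gas phase, in enthalpy, above the reactant at its lowest located minimum. Free energy comes next, with a 27.7 kcal/mol barrier at ωB97M-V/def2-TZVP//B3LYP-D3(BJ)/def2-SVP in the gas phase, in free energy (harmonic, 1 atm), above the reactant at its lowest located minimum.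

The treatment of low modes after Grimme gives each vibration an entropy between that of a harmonic oscillator and that of a free rotor, the softer the vibration the closer to the rotor, and it leaves zero-point energy and enthalpy harmonic. That treatment leads to a 27.6 kcal/mol barrier at ωB97M-V/def2-TZVP//B3LYP-D3(BJ)/def2-SVP in the gas phase, in free energy (low modes after Grimme, 1 atm), above the reactant at its lowest located minimum. Changing the standard state gives a 27.7 kcal/mol barrier at ωB97M-V/def2-TZVP//B3LYP-D3(BJ)/def2-SVP in the gas phase, in free energy (harmonic, 1 M), above the reactant at its lowest located minimum. The low-mode version of that reads as a 27.6 kcal/mol barrier at ωB97M-V/def2-TZVP//B3LYP-D3(BJ)/def2-SVP in the gas phase, in free energy (low modes after Grimme, 1 M), above the reactant at its lowest located minimum.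

Turning to the level of theory, keeping the structures of the saddle point and of the minima on both sides as B3LYP-D3(BJ)/def2-SVP gave them, the barrier in electronic energy above the reactant at its lowest located minimum in the gas phase is 27.4 kcal/mol at B3LYP-D3(BJ)/def2-SVP, 29.6 kcal/mol at M06-2X/6-311+G(d,p), 32.0 kcal/mol at M06-2X/6-31G(d), 29.2 kcal/mol at ωB97X-D/def2-SVP and 29.5 kcal/mol at ωB97M-V/def2-TZVP. Set against the geometry's own level, in electronic energy in the gas phase, the change from B3LYP-D3(BJ)/def2-SVP to ωB97X-D/def2-SVP//B3LYP-D3(BJ)/def2-SVP raises the barrier, counted from the reactant at its lowest located minimum, by 1.8 kcal/mol. Likewise, in electronic energy in the gas phase, the change from B3LYP-D3(BJ)/def2-SVP to M06-2X/6-311+G(d,p)//B3LYP-D3(BJ)/def2-SVP raises the barrier, counted from the reactant at its lowest located minimum, by 2.2 kcal/mol. And in electronic energy in the gas phase, the change from B3LYP-D3(BJ)/def2-SVP to M06-2X/6-31G(d)//B3LYP-D3(BJ)/def2-SVP raises the barrier, counted from the reactant at its lowest located minimum, by 4.6 kcal/mol.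

The step ends with an 11.8 kcal/mol reaction energy at ωB97M-V/def2-TZVP//B3LYP-D3(BJ)/def2-SVP in the gas phase, in electronic energy, between the minima at the two ends of the path. Next comes a 13.1 kcal/mol reaction energy at B3LYP-D3(BJ)/def2-SVP in the gas phase, in electronic energy, between the minima at the two ends of the path. Last comes a 10.2 kcal/mol reaction energy at ωB97M-V/def2-TZVP//B3LYP-D3(BJ)/def2-SVP in the gas phase, in electronic energy, between the reactant and the product, each at its lowest located minimum. The blind forecast of 10.0 kcal/mol for the reaction energy in electronic energy between the reactant and the product, each at its lowest located minimum at ωB97M-V/def2-TZVP//B3LYP-D3(BJ)/def2-SVP in the gas phase proved 0.2 kcal/mol too low, which counts as a hit.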